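`CC/[N:8]=[C:6](\c1ccncc1)[N:3](C)[C:2](C)=O>>CC[N:8](/[C:6](c1ccncc1)=[N:3]/C)[C:2](C)=O`

`CC/[N:8]=[CH:6]/[N:3](C)[C:2](C)=O>>CC[N:8](/[CH:6]=[N:3]/C)[C:2](C)=O`

Each of the two reactions drawn here, read from left to right, is a 1,3-shift of an acyl group between the two nitrogens of an amidine.

The single change between the two structures is the group on C6: the 4-pyridyl member carries a 4-pyridyl ring on that carbon, and the hydrogen member carries a hydrogen atom. The rest of the two reactants is identical. Each reactant is an amidine whose central carbon, C6, is bonded to two nitrogens, N3 and N8. N3 bears a methyl group and an acetyl group, attached through its carbonyl carbon C2. N8 bears an ethyl group and is joined to C6 by a double bond. In both reactions the acetyl group passes from one nitrogen to the other: the C2-N8 bond forms and the C2-N3 bond breaks. The C6-N8 bond drops to a single bond, and the N3-C6 bond rises to a double bond. The 4-pyridyl group is a six-membered ring holding one nitrogen, bonded to the rest of the molecule through the ring carbon opposite that nitrogen. The varied group stands on C6, an atom in neither the forming bond nor the breaking one; C6 is directly bonded to both N3 and N8, the two atoms that exchange C2. Each product is again an amidine, in which N8 carries the ethyl and acetyl groups and N3 carries the methyl group alone.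

The zero of both barriers is the reactant at its lowest located minimum; the energies in both media rest on the geometries optimised in the gas phase; the barriers are given in electronic energy, all of them at B3LYP-D3(BJ)/def2-SVP; at 1.0 kcal/mol or less a gap counts as too close to call.

In the gas phase the barrier is 30.6 kcal/mol for the 4-pyridyl member and 40.8 kcal/mol for the hydrogen member: the 4-pyridyl member has the lower barrier, by 10.2 kcal/mol.

In a conductor-like polarizable continuum model of toluene one finds a barrier of 29.6 kcal/mol for the 4-pyridyl member and of 39.8 kcal/mol for the hydrogen member; the 4-pyridyl member's is the lower by 10.2 kcal/mol.

With the change of medium the 4-pyridyl member's barrier moves by -1.0 kcal/mol and the hydrogen member's by -1.0 kcal/mol; the gap, the hydrogen member's barrier less the 4-pyridyl member's, stays at +10.2 kcal/mol: unchanged to the tenth.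

Among 71 counted pairs that 64 reactions of the class form, a barrier's move has a median size of 1.1 kcal/mol, a gap's move one of 0.7 kcal/mol, and eight of ten gaps move by no more than 1.0 kcal/mol; of the 50 pairs whose gap is called in the gas phase, the order in the conductor-like model of toluene is the same in 42, the reverse in none and too close to call in 8; this pair is among those counted.

Should a further pair of this class come up, the gap in the gas phase stands for the gap in the conductor-like model of toluene, give or take 1.0 kcal/mol in eight cases of ten; a single barrier moves further, though by less than twice as much: 1.1 kcal/mol in the median against 0.7 kcal/mol; the 1.0 kcal/mol comes from the spread of the gaps' moves and says nothing of the error of the continuum model.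

This pair's gap moves by 0.0 kcal/mol, within the allowance of 1.0 kcal/mol; the order of the two holds, with the 4-pyridyl member the lower in the gas phase as in the conductor-like model of toluene.

How often such an estimate holds was counted on some computed cases of the class; for further cases it may hold less often.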